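`Cl/[CH:6]=[CH:8]\[CH:7]=[CH2:4].COC(=O)[C:1](CO)=[CH2:9]`

Six atoms carry every change in this step, and at the saddle point they stand in a ring of six: C1, C4, C7, C8, C6 and C9. What has to be known about them can be read from the drawn molecules. The diene `Cl/[CH:6]=[CH:8]\[CH:7]=[CH2:4]` holds C6, C8, C7 and C4 in a row, with chlorine on C6. The alkene `COC(=O)[C:1](CO)=[CH2:9]` brings C1, which bears the ester group and the hydroxymethyl group, and the methylene end C9.

Which bonds must change to reach `COC(=O)[C@:1]1(CO)[CH2:4][CH:7]=[CH:8][C@H:6](Cl)[CH2:9]1`? C4-C1 forms and C6-C9 forms. C4-C7 drops to a single bond, C8-C6 drops to a single bond and C1-C9 drops to a single bond, while C7-C8 rises to a double bond. The product as drawn is a cyclohexene with chlorine on C6.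

What is the shape of the saddle point? It is exo, with the diene s-cis. At which level was it located? The saddle point and the minima on both sides were optimised at B3LYP-D3(BJ)/def2-SVP in the gas phase. The two further levels are single points on those same structures.

A sceptic now asks what a barrier means before accepting any value for it. From where is it counted, in which kind of energy, and at which level? The convention is this: unless something else is named, an energy here is an electronic energy at B3LYP-D3(BJ)/def2-SVP in the gas phase, and a barrier is counted from the separated molecules.

The next thing to ask is how the barrier of this one step differs when only the level is exchanged. Which way does each exchange go, and by how much? Take the level with the same functional name to begin with: set against B3LYP-D3(BJ)/def2-SVP, B3LYP/6-31G(d)//B3LYP-D3(BJ)/def2-SVP raises the barrier, counted from the separated molecules, by 12.4 kcal/mol, both in electronic energy in the gas phase (this shift includes the effect of dropping the dispersion correction). Then the level with the other functional name: set against B3LYP-D3(BJ)/def2-SVP, M06-2X/def2-TZVP//B3LYP-D3(BJ)/def2-SVP raises the barrier, counted from the separated molecules, by 6.4 kcal/mol, both in electronic energy in the gas phase.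

With the differences known, what are the heights themselves? In the calculation, the barrier in electronic energy above the separated molecules in the gas phase, always with the saddle point and the minima on both sides as optimised at B3LYP-D3(BJ)/def2-SVP, comes to 19.0 kcal/mol at B3LYP-D3(BJ)/def2-SVP, 31.4 kcal/mol at B3LYP/6-31G(d) and 25.4 kcal/mol at M06-2X/def2-TZVP.

One question is left, about the energy of the closed product against the two starting molecules. For the geometry's own level the computed value is a reaction energy of -48.0 kcal/mol in electronic energy between the separate, relaxed molecules of the two sides at B3LYP-D3(BJ)/def2-SVP in the gas phase. The single point with the same functional name yields a reaction energy of -35.2 kcal/mol in electronic energy between the separate, relaxed molecules of the two sides at B3LYP/6-31G(d)//B3LYP-D3(BJ)/def2-SVP in the gas phase. For the remaining level the result is a reaction energy of -44.6 kcal/mol in electronic energy between the separate, relaxed molecules of the two sides at M06-2X/def2-TZVP//B3LYP-D3(BJ)/def2-SVP in the gas phase.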